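How high is the barrier for `O=[C:3]=[C:8](F)F.CC(C)([N+](=O)[O-])[C:2]#[CH:4]>>CC(C)([N+](=O)[O-])[C:2]1=[CH:4][C:8](F)(F)[C:3]1=O`, and how far does that barrier depend on the way it is calculated?

Two bonds have to be made, C8-C4 and C3-C2. The step drawn here, read from left to right, is a [2+2] cycloaddition of a ketene with an alkyne to a cyclobutenone. Start with the ketene, `O=[C:3]=[C:8](F)F`. Its central carbon, C3, is double-bonded to oxygen on one side and to C8 on the other, and C8 carries two fluorine atoms. The alkyne, `[CH:4]#[C:2]C(C)(C)[N+](=O)[O-]`, has its triple bond between C2 and C4. C4 is the terminal carbon and bears one hydrogen. C2 bears a carbon that holds two methyl groups and a nitro group. In the drawing, C8-C3 drops to a single bond and C2-C4 drops to a double bond. The product, `CC(C)([C:2]1=[CH:4][C:8](F)(F)[C:3]1=O)[N+](=O)[O-]`, has a new four-membered ring: C3 is now a ring ketone carbon, C8 a ring carbon with two fluorine atoms, and C2 and C4 the two alkene carbons of the ring.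

Geometries from B3LYP-D3(BJ)/def2-SVP; on them electronic energies in the gas phase, barriers from the separated molecules. The barrier of this step: 8.3 kcal/mol at M06-2X/def2-TZVP; 8.2 kcal/mol at ωB97M-V/def2-TZVP; the move, -0.1 kcal/mol. Of its class 102 steps are computed alike: for them that move has a median of -0.8 kcal/mol, and eight of ten lie between -1.5 kcal/mol and 0.0 kcal/mol: this step lies inside that span. For a next step of this class computed alike, add the class's median to its barrier at M06-2X/def2-TZVP and allow 0.8 kcal/mol either way for the barrier at ωB97M-V/def2-TZVP: of the steps counted, eight of ten or more bear that out. Taken as it is, this step's barrier at M06-2X/def2-TZVP misses the one at ωB97M-V/def2-TZVP by 0.1 kcal/mol; the class's median added gives a sum of 7.5 kcal/mol, 0.7 kcal/mol away: within the allowance; here the barrier at M06-2X/def2-TZVP taken as it is lies nearer than the sum. None of the 102 steps counted is this step.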